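In this reaction, `N/[CH:1]=[CH:7]\O.[H]/N=[CH:9]\[NH:2]N>>[H]/N=[CH:9]\[CH:7](O)[CH:1](N)[NH:2]N`, C9-C7 forms, N2-C1 forms and N2-C9 breaks. A carbon-carbon bond forms, a carbon-nitrogen bond forms, a carbon-nitrogen bond breaks and a carbon-carbon double bond becomes a single bond: this step and the other members of its class, steps that start from two molecules, taken from a public data set and computed anew, share this pattern of bonds. The sorting looks at the changing bonds and at which of them share an atom, at nothing beyond in the molecules; the members hold up to 10 non-hydrogen atoms. For a synthetic chemist the drawing is the place to begin, with two small molecules on the left. One molecule is a two-carbon alkene, `N/[CH:1]=[CH:7]\O`. Its carbons C1 and C7 share the double bond. C1 carries an amino group and a hydrogen, and C7 carries a hydroxyl group and a hydrogen. The other molecule, `[H]/N=[CH:9]\[NH:2]N`, has a single carbon, C9. That carbon carries a hydrogen, a double bond to an imine nitrogen and a single bond to N2. N2 carries a hydrogen and an amino group, which makes a hydrazine unit. In this step C7-C1 drops to a single bond. At the saddle point the reacting atoms C9, C7, C1 and N2 form a ring of four atoms. In the open-chain product, `[H]/N=[CH:9]\[CH:7](O)[CH:1](N)[NH:2]N`, C7 now bears the hydroxyl group, a hydrogen and the imine carbon C9, while C1 bears the amino group, a hydrogen and the hydrazine nitrogen N2. On geometries from B3LYP-D3(BJ)/def2-SVP throughout: electronic energies in the gas phase, with barriers from the separated molecules. 50.0 kcal/mol at M06-2X/def2-TZVP, 49.2 kcal/mol at ωB97M-V/def2-TZVP: this step's barrier moves by -0.8 kcal/mol between the two. Of its class 217 steps are computed alike: for them that move has a median of -0.9 kcal/mol, and eight of ten lie between -2.0 kcal/mol and +0.2 kcal/mol: this step lies inside that span. Here the allowance outweighs the class's median move, -0.9 kcal/mol; the barrier at ωB97M-V/def2-TZVP of a next step computed alike is estimated by its barrier at M06-2X/def2-TZVP with the class's median added, give or take 1.1 kcal/mol: of the steps counted, eight of ten or more bear that out. Left as it stands, this step's 50.0 kcal/mol at M06-2X/def2-TZVP lies 0.8 kcal/mol from its barrier at ωB97M-V/def2-TZVP; adding the median gives 49.1 kcal/mol and leaves 0.1 kcal/mol: within the allowance. This step is itself among the 217 steps counted.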